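`C[C:3]([CH:6]=[CH2:2])=[CH2:1].FC(F)[CH:5]=[O:7]`

The ring in which the bonds change at the saddle point of this step holds six atoms, C1, C3, C6, C2, O7 and C5, and the step as drawn is `C[C:3]([CH:6]=[CH2:2])=[CH2:1].FC(F)[CH:5]=[O:7]>>C[C:3]1=[CH:6][CH2:2][O:7][C@H:5](C(F)F)[CH2:1]1`. The step drawn here, read from left to right, is a hetero-Diels-Alder reaction of a diene with a heterodienophile. The diene `[CH2:2]=[CH:6][C:3](=[CH2:1])C` carries a methyl group on C3 and ends in two methylene carbons, C1 and C2. The aldehyde `[O:7]=[CH:5]C(F)F` carries a difluoromethyl group on C5, the carbon joined to O7 by a double bond. The drawing asks for two new bonds: C1-C5 forms and C2-O7 forms. In the same step C3-C6 rises to a double bond, while C1-C3, C6-C2 and C5-O7 each drop to a single bond. The product `C[C:3]1=[CH:6][CH2:2][O:7][C@H:5](C(F)F)[CH2:1]1` is a six-membered ring with O7 in it, the methyl group still on C3 and the difluoromethyl group still on C5. The transition state is endo, with the difluoromethyl group as the reference group.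

The saddle point and the minima on both sides were optimised at B3LYP-D3(BJ)/def2-SVP. Two further levels are then taken up, each a single point on those geometries. How high does the saddle point lie above the two separated molecules? How much energy separates the two sides of the reaction? And how far do the answers differ from one level to the next when the structures stay as they are?

Here the level is B3LYP-D3(BJ)/def2-SVP in the gas phase, energies are told in electronic energy and a barrier is measured from the separated molecules, save where something else is named. For the saddle point, the calculation finds a barrier that comes to 11.8 kcal/mol above the separated molecules, in electronic energy at B3LYP-D3(BJ)/def2-SVP in the gas phase. Between the two reactants and the ring product stands a -35.3 kcal/mol reaction energy between the separate, relaxed molecules of the two sides, in electronic energy at B3LYP-D3(BJ)/def2-SVP in the gas phase.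

The next level carries the same basis set under another functional. Its single point yields a barrier that comes to 9.8 kcal/mol above the separated molecules, in electronic energy at PBE0-D3(BJ)/def2-SVP//B3LYP-D3(BJ)/def2-SVP in the gas phase. Going from B3LYP-D3(BJ)/def2-SVP to PBE0-D3(BJ)/def2-SVP//B3LYP-D3(BJ)/def2-SVP, in electronic energy in the gas phase, lowers the barrier, counted from the separated molecules, by 2.0 kcal/mol. For the two sides of the reaction, the computed value is a -44.4 kcal/mol reaction energy between the separate, relaxed molecules of the two sides, in electronic energy at PBE0-D3(BJ)/def2-SVP//B3LYP-D3(BJ)/def2-SVP in the gas phase.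

The remaining level brings both another functional and another basis set. On the same structures, the saddle point now stands at a barrier that comes to 17.3 kcal/mol above the separated molecules, in electronic energy at ωB97X-D/6-311+G(d,p)//B3LYP-D3(BJ)/def2-SVP in the gas phase. The two sides of the reaction are separated by a -34.3 kcal/mol reaction energy between the separate, relaxed molecules of the two sides, in electronic energy at ωB97X-D/6-311+G(d,p)//B3LYP-D3(BJ)/def2-SVP in the gas phase. Set against the geometry's own level, going from B3LYP-D3(BJ)/def2-SVP to ωB97X-D/6-311+G(d,p)//B3LYP-D3(BJ)/def2-SVP, in electronic energy in the gas phase, raises the barrier, counted from the separated molecules, by 5.5 kcal/mol.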